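The drawn structures are `O=C(OCc1ccccc1)N1N[C@H]([C@@H]([C@H:7]([C@H]1C)O)O)CO.c12C([N:1](C(=O)c1cccc2)[O:4])=O>>c1cc(ccc1)COC(N1N[C@H]([C@@H]([C:7]([C@H]1C)O)O)CO)=O.c1cc2C([N:1](C(=O)c2cc1)[OH:4])=O`. On the left stands the substrate, a six-membered ring with two adjacent nitrogen atoms, one of which bears a benzyl carbamate group. C7 in this ring carries a hydroxyl group and H7. One ring neighbour of C7 carries a second hydroxyl group, and the other carries a methyl group and is joined to the carbamate nitrogen. The phthalimide oxyl has its radical oxygen O4 on the imide nitrogen N1. On the right, the former H7 sits on O4: H7-O4 forms and C7-H7 breaks. In kind, the step is a hydrogen atom transfer to the phthalimide N-oxyl radical.

The forecaster saw the drawings, the changing bonds, the method and what was asked, but no number. The forecaster reasoned that the hydroxyl group on C7 should weaken the C7-H7 bond. The forecaster judged that this bond would remain somewhat stronger than the new H7-O4 bond. The forecaster argued that polar effects should favour attack by the electrophilic oxyl oxygen on a hydridic C7-H7 bond. The forecaster reasoned that the neighbouring hydroxyl group and the carbamate nitrogen would slightly reduce that hydridic character. The forecaster expected the inductive pull of the carbamate to raise the barrier slightly. The forecaster pictured the hydroxyl groups and the ring nitrogen-hydrogen group binding the imide carbonyls or the oxyl oxygen. The forecaster assumed that some of this binding would survive at the saddle point, and that the arrangement of the partners before transfer would be better stabilised. A barrier counted from that arrangement should then be somewhat higher than a simple estimate for an alcohol alone. The forecaster pictured a slightly late transition state with H7 a little past the midpoint. The forecaster expected C7-H7 to be stretched. The forecaster expected H7-O4 to be somewhat shorter because of the smaller oxygen atom and an advanced transfer.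

For the energies, the scale is gas-phase electronic energy, from the partners' complex. Both energies and geometries are those of a neural network potential, OrbMol v2. The potential imitates ωB97M-V with def2-TZVPD. A small network trained on like steps at the potential's target DFT level corrected each electronic energy. The calculation assigns this step a 22.5 kcal/mol barrier; the blind forecast of 13.0 kcal/mol for the barrier came out 9.5 kcal/mol too low. The same step carries a reaction energy of 13.8 kcal/mol, between the path's two minima, where the products remain together as one complex. The start is one located arrangement of the partners, in one conformer, which need not be the lowest.

Geometry comes next. For the imide, the optimised structures show N1-O4 of length 1.25 Å at the reactant end of the path, N1-O4 measuring 1.33 Å at the saddle point and N1-O4 measuring 1.36 Å at the product end. On the substrate side, the reactant has C7-H7 at 1.10 Å at the reactant end, and the saddle point has a C7-H7 separation of 1.32 Å at the saddle point. The forecast of 1.29 Å for C7-H7 was 0.03 Å too short. On the oxygen side, the product has H7-O4 measuring 0.99 Å at the path's end, and the saddle point has H7-O4 of length 1.23 Å at the transition state. The guess of 1.21 Å for H7-O4 ended up 0.02 Å too short. Electronic energies hold no zero-point energy, and a hydrogen moves in this step.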